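In `COc1ccccc1[C:1]#[N+:7][N-:2][C:3](C)=[CH2:8]>>COc1ccccc1[C:1]1=[N:7][N:2]=[C:3](C)[CH2:8]1` the bond to make is C1-C8, and no bond breaks outright. As drawn, from left to right, this step is a 1,5-electrocyclisation of an N-vinyl nitrile imine.

Now the atoms, walking along the chain of the reactant. C1 is the carbon at the aryl end, and the group on it is a benzene ring with a methoxy group ortho to the position joined to C1. As drawn, C1 is joined to N7 by a triple bond. N7 bears the formal positive charge and N2 the formal negative charge, so the reactant is a neutral molecule drawn with separated charges. Neither nitrogen carries a substituent of its own: each has only its neighbours in the chain. N2 is joined to C3 by a single bond. C3 carries a methyl group and is joined by a double bond to C8, the methylene end of the chain, which bears two hydrogens and nothing else.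

Next, what has to happen to that chain. Reading along C1, N7, N2, C3, C8, the new bond ties the two ends together, so a ring closes. C1-C8 forms. C3-C8 drops to a single bond. N2-C3 rises to a double bond. C1-N7 is drawn triple in the reactant and double in the product. The two nitrogens stay joined to each other and take on no new substituent. No hydrogen moves: C8 keeps both of its hydrogens.

The product is a neutral molecule with no formal charges, and its new ring has five members, two of them adjacent nitrogens. In that ring C8 is the methylene carbon between C1 and C3. C1 keeps the aryl group and C3 keeps the methyl group. The benzene ring and its methoxy group stand outside the new ring, and no bond within them changes as drawn.

A bond's progress is the share made of its change in Wiberg bond order from end to end of the path; the energies, electronic, in the gas phase, at B3LYP-D3(BJ)/def2-SVP, count from the minimum at the reactant end of the path. The step has a barrier of 19.5 kcal/mol and a reaction energy of -39.4 kcal/mol. At the saddle point C1-C8 measures 2.40 Å (bond order 0.32). There the forming bond has come 27% of its way; in its class, 108 steps computed alike, the median is 26% and eight of ten lie between 25% and 28%: this step lies at the upper edge of that span, within a point of its end. These steps split at their median reaction energy, -39.9 kcal/mol: the more downhill half has its saddle points at a median of 26%, the other half at 27%: within a point of each other: in this class the two halves do not part; this step is of the less downhill half. Three classes computed alike, in the order of their median reaction energies, each with that median and with the median of how far the bonds have come at its saddle points: this step's own class, 108 steps: -39.9 kcal/mol, 26%; 168 steps of the kind a [3,3]-sigmatropic rearrangement of an allylic cyanate or thiocyanate to an isocyanate or isothiocyanate: -29.7 kcal/mol, 38%; 35 steps of the kind a 1,5-shift of an acyl group from oxygen to nitrogen: -6.4 kcal/mol, 37%. Eight of ten or more of the steps of this step's class keep within 2 points of its median; allow for as much on a next step of the class. With the geometries unchanged, a better level, ωB97M-V/def2-TZVP, gives this step a reaction energy of -50.1 kcal/mol. At ωB97M-V/def2-TZVP the median reaction energy for this step's class would be about -51 kcal/mol in place of -39.9 kcal/mol.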